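Which bonds change in the step `C[C@:9]1([CH:1]=O)[CH:8]=[CH:7][CH:3]=[C:6]1c1ccc([N+](=O)[O-])cc1>>C[C:9]1=[C:6](c2ccc([N+](=O)[O-])cc2)[CH:3]=[CH:7][C@@H:8]1[CH:1]=O`, and what barrier does it have?

C9 of the reactant bears a methyl group and a formyl group, whose carbon is C1, and its two ring neighbours are C6 and C8. C6 bears a para-nitrophenyl group, and C8 bears one hydrogen. The step drawn here, read from left to right, is a [1,5]-sigmatropic shift of an acyl group around a cyclopentadiene ring.

The reactant is a cyclopentadiene with five ring carbons, C9, C8, C7, C3 and C6 in ring order. C9 is its one saturated ring atom, a stereocentre with four carbon neighbours. The two ring double bonds are C8-C7 and C3-C6, joined through the single bond C7-C3, and C3 and C7 bear one hydrogen each. The group that changes its place is the formyl group, and C1 keeps its oxygen and its hydrogen on both sides of the arrow. The bond C1-C9 breaks. The new bond C1-C8 forms, between the formyl carbon and the ring atom that bears the hydrogen. Four ring bonds change order in the same step: C9-C6 rises to a double bond, C7-C3 rises to a double bond, C8-C7 drops to a single bond and C3-C6 drops to a single bond. In the product `C[C:9]1=[C:6](c2ccc([N+](=O)[O-])cc2)[CH:3]=[CH:7][C@@H:8]1[CH:1]=O`, the saturated ring atom is C8, now a stereocentre bearing the hydrogen and the formyl group, and the new double bond C9-C6 joins the carbon with the methyl group to the carbon with the aryl group.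

Electronic energies in the gas phase, barriers from the reactant at its lowest located minimum; both levels on geometries from B3LYP-D3(BJ)/def2-SVP. From M06-2X/def2-TZVP to ωB97M-V/def2-TZVP this step's barrier goes from 13.9 kcal/mol to 15.3 kcal/mol: by +1.4 kcal/mol. Of its class 136 steps are computed alike: for them that move has a median of +1.6 kcal/mol, and eight of ten lie between +1.2 kcal/mol and +1.9 kcal/mol: this step lies inside that span. The barrier at M06-2X/def2-TZVP with the class's median added came within 0.4 kcal/mol of the barrier at ωB97M-V/def2-TZVP in eight of ten or more of these steps: allow for as much on a next step of the class. On this step itself 13.9 kcal/mol with the median added gives 15.5 kcal/mol, 0.2 kcal/mol from the 15.3 kcal/mol at ωB97M-V/def2-TZVP: within that allowance; with nothing added the two barriers lie 1.4 kcal/mol apart; this step is one of the 136 steps counted.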